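Which bonds have to be made and broken in `[CH3:7][OH:5].C[C@@H](Cl)[CH:6]=[O:1]>>[CH2:7]=[O:5].C[C@@H](Cl)[CH2:6][OH:1]`? As drawn, from left to right, this step is an uncatalysed transfer of two hydrogens from an alcohol to a carbonyl group. You make H7-C6 and H5-O1, and you break H7-C7 and O5-H5. Two hydrogens take part, H7 and H5, and each of them is bonded to a different atom on the right of the arrow.

What are the two molecules on the left? One is methanol, `[CH3:7][OH:5]`, the smallest alcohol. Its carbon, C7, carries three hydrogens, one of them named H7, and its oxygen, O5, carries H5. The other is `C[C@@H](Cl)[CH:6]=[O:1]`, an aldehyde with three carbons. Its carbonyl carbon, C6, bears one hydrogen and has a double bond to O1.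

What sits next to the reacting atoms? C6 is joined to a carbon that has no label, and that carbon bears a chlorine, a methyl group and a hydrogen. It is a stereocentre, drawn with the same mark on both sides of the arrow, and none of its bonds changes. At C7, the two hydrogens without labels stay in place.

And the carbon-oxygen bonds? There are two to follow, one in each molecule. C7-O5 rises to a double bond. C6-O1 drops to a single bond.

What do you have on the right of the arrow? You have formaldehyde, `[CH2:7]=[O:5]`, with two hydrogens left on C7, and the alcohol `C[C@@H](Cl)[CH2:6][OH:1]`. What is new in that alcohol is a carbon, C6, bearing two hydrogens, and a hydroxyl group at O1, which now carries the former H5.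

In this class two molecules meet at the saddle point; level, geometries and harmonic frequencies: B3LYP-D3(BJ)/def2-SVP; ideal gases, 298.15 K, 1 atm each; barriers count from the separated molecules. The Gibbs free energy of activation is the electronic barrier plus the changes in zero-point energy and thermal enthalpy, plus the entropy term, which is minus the temperature times the change in entropy. A correction of +9.6 kcal/mol leads from 19.9 kcal/mol in electronic energy to 29.5 kcal/mol in free energy. Two molecules become one unit at the saddle point, so free motion turns into vibration: the entropy term alone comes to +12.9 kcal/mol. In the 91 reactions counted for this class the median correction is +9.7 kcal/mol, four in five from +8.9 kcal/mol to +10.4 kcal/mol; here it lies inside that range. For a further reaction of the class: its electronic barrier plus 9.7 kcal/mol, margin 0.8 kcal/mol: enough in at least four of five counted reactions. Here: 19.9 kcal/mol plus 9.7 kcal/mol makes 29.6 kcal/mol, against 29.5 kcal/mol computed: 0.1 kcal/mol apart, inside the margin. B3LYP-D3(BJ)/def2-SVP puts this step's electronic barrier too low: on the same geometries ωB97M-V/def2-TZVP gives 28.5 kcal/mol.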